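`Cl/[CH:4]=[CH:2]/[CH:6]=[CH2:1].O=C1C=CC(=O)[CH:5]=[C:3]1Cl`

Let us start with the ring in which the bonds change: at the saddle point the reacting atoms C1, C6, C2, C4, C5 and C3 form a ring of six atoms, in the endo arrangement. The diene `Cl/[CH:4]=[CH:2]/[CH:6]=[CH2:1]` brings C1, C6, C2 and C4, with the chlorine on C4. The quinone `O=C1C=CC(=O)[CH:5]=[C:3]1Cl` brings C3, which carries its own chlorine, and C5. We read the changes off the drawing. C1-C3 forms and C4-C5 forms. C6-C2 rises to a double bond. C1-C6 drops to a single bond, C2-C4 drops to a single bond, and C3-C5 drops to a single bond. What we get is `O=C1C=CC(=O)[C@@H:5]2[C@H:4](Cl)[CH:2]=[CH:6][CH2:1][C@:3]12Cl`, two rings sharing the C3-C5 bond.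

The saddle point and the minima on both sides were optimised at B3LYP-D3(BJ)/def2-SVP in the gas phase; every other level we look at is a single point on those structures. Before any energy goes on the board we fix our convention: energies are given in electronic energy at B3LYP-D3(BJ)/def2-SVP in the gas phase, unless something else is named, and a barrier is counted from the separated molecules.

How high is the barrier, and what does each other level do to that number? We take the shifts one by one. Staying with the first family of levels, in electronic energy in the gas phase, the change from B3LYP-D3(BJ)/def2-SVP to B3LYP/6-31G(d)//B3LYP-D3(BJ)/def2-SVP raises the barrier, counted from the separated molecules, by 15.2 kcal/mol. Next in line, in electronic energy in the gas phase, the change from B3LYP-D3(BJ)/def2-SVP to B3LYP-D3(BJ)/def2-TZVP//B3LYP-D3(BJ)/def2-SVP raises the barrier, counted from the separated molecules, by 4.9 kcal/mol. Turning to the second family, in electronic energy in the gas phase, the change from B3LYP-D3(BJ)/def2-SVP to PBE0-D3(BJ)/def2-SVP//B3LYP-D3(BJ)/def2-SVP lowers the barrier, counted from the separated molecules, by 2.3 kcal/mol. With its other basis set, in electronic energy in the gas phase, the change from B3LYP-D3(BJ)/def2-SVP to PBE0-D3(BJ)/def2-TZVP//B3LYP-D3(BJ)/def2-SVP raises the barrier, counted from the separated molecules, by 2.0 kcal/mol. And for the remaining level, in electronic energy in the gas phase, the change from B3LYP-D3(BJ)/def2-SVP to ωB97M-V/def2-TZVP//B3LYP-D3(BJ)/def2-SVP raises the barrier, counted from the separated molecules, by 7.1 kcal/mol.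

Now we write the barriers themselves in one row, in that same order of levels: keeping the structures of the saddle point and of the minima on both sides as B3LYP-D3(BJ)/def2-SVP gave them, the barrier in electronic energy above the separated molecules in the gas phase is 9.1 kcal/mol at B3LYP-D3(BJ)/def2-SVP, 24.2 kcal/mol at B3LYP/6-31G(d), 14.0 kcal/mol at B3LYP-D3(BJ)/def2-TZVP, 6.7 kcal/mol at PBE0-D3(BJ)/def2-SVP, 11.0 kcal/mol at PBE0-D3(BJ)/def2-TZVP and 16.2 kcal/mol at ωB97M-V/def2-TZVP.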